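Notes for later, starting from the drawing: `C[N:5]=[N+:7]=[N-:6].C[C:1]#[C:8]c1ccc(Cl)cc1>>C[n:5]1[n:7][n:6][c:8](-c2ccc(Cl)cc2)[c:1]1C`. C1 carries a methyl group and C8 carries the chlorophenyl ring. On the three-nitrogen chain, N5 carries the second methyl group, N6 is the bare terminal nitrogen and N7 stands between them. Partner A is `C[N:5]=[N+:7]=[N-:6]`, which bears N5, N6 and N7, and partner B is `C[C:1]#[C:8]c1ccc(Cl)cc1`, which bears C1 and C8. The step drawn here, read from left to right, is a 1,3-dipolar cycloaddition of an azide to an alkyne. Two bonds form, N5-C1 and N6-C8. The product as drawn holds a five-membered ring. Its atoms run N5, N7, N6, C8, C1.

The forecaster reasoned that the aryl ring would leave the larger coefficient of the alkyne's highest occupied orbital on C1. It mistakenly thought that N5 would carry the larger amplitude in the azide's lowest empty orbital, though of the two ends it is the terminal N6 that does. On that mistaken premise, the strongest bonding interaction should lie between N5 and C1. N5-C1 should be shorter and further along than N6-C8. The forecaster reasoned that the aryl group could delocalize developing charge at C8, which would ease the need for early bonding there. An alkyne of this kind should react slowly, and methyl against methyl on the N5-C1 side should push the barrier up.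

Now the saddle point. The charges are IAO charges and the bond orders are of Wiberg's kind, in the IAO basis, at B3LYP-D3(BJ)/def2-SVP. How long are the two forming bonds there? The optimised structure has lengths of 2.21 Å for N5-C1 and 2.21 Å for N6-C8 at the transition state. The forecast of 2.15 Å for N5-C1 came out 0.06 Å too short, which counts as a hit. The forecast of 2.30 Å for N6-C8 came out 0.09 Å too long, which counts as a hit.

How far has each bond come? The bond order of N5-C1 at the transition state, 0.26, and that of N6-C8, 0.28, are about the same. On average the two forming bonds stand at 21% of their change in bond order at the transition state. The blind forecast that N5-C1 would be further along than N6-C8 at the transition state does not hold: at the transition state, N6-C8 and N5-C1 are about equally far along. And the multiple bonds of the drawing? The same structure shows a bond order of 1.46 for N5-N7 at the transition state, a bond order of 2.12 for N7-N6 and a bond order of 2.42 for C1-C8. Where does all this leave the saddle point on the path? The path runs in one stage, and the saddle point is early.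

Which orbital pair has the narrower gap? The gap from the HOMO of partner A to the LUMO of partner B at B3LYP-D3(BJ)/def2-SVP, 5.9 eV, is larger than the gap from the HOMO of partner B to the LUMO of partner A at B3LYP-D3(BJ)/def2-SVP, 5.5 eV.

Next, the height of the step. Energies are given in electronic energy at ωB97M-V/def2-TZVP//B3LYP-D3(BJ)/def2-SVP in the gas phase and a barrier is counted from the separated molecules, unless something else is named. On the geometries optimised at B3LYP-D3(BJ)/def2-SVP, the saddle point's and those of the minima on both sides, the barrier in electronic energy above the separated molecules in the gas phase comes to 16.3 kcal/mol at B3LYP-D3(BJ)/def2-SVP, 15.5 kcal/mol at B3LYP-D3(BJ)/6-31G(d), 21.7 kcal/mol at M06-2X/6-311+G(d,p), 21.8 kcal/mol at ωB97X-D/6-311+G(d,p) and 21.8 kcal/mol at ωB97M-V/def2-TZVP. The blind forecast of 27.5 kcal/mol for the barrier in electronic energy above the separated molecules at ωB97M-V/def2-TZVP//B3LYP-D3(BJ)/def2-SVP in the gas phase came out 5.7 kcal/mol too high.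

What does it cost to bend each partner into shape? The 17.7 kcal/mol of electronic energy to distort partner A, the 11.6 kcal/mol of electronic energy to distort partner B and the electronic interaction energy of -13.0 kcal/mol between them add up to the barrier of 16.3 kcal/mol in electronic energy above the separated molecules at B3LYP-D3(BJ)/def2-SVP in the gas phase.

Where does the step end? The calculation closes the path with a -74.3 kcal/mol reaction energy at ωB97M-V/def2-TZVP//B3LYP-D3(BJ)/def2-SVP in the gas phase, in electronic energy, between the separate, relaxed molecules of the two sides.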